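`C[C:9]1=[C:1](c2cccc(C#N)c2)[CH2:8]S[CH2:4]1>>C[c:9]1[c:1](-c2cccc(C#N)c2)[cH:8]s[cH:4]1.[H][H]`

`C[C:9]1=[C:1](C(F)F)[CH2:8]S[CH2:4]1>>C[c:9]1[c:1](C(F)F)[cH:8]s[cH:4]1.[H][H]`

As drawn, from left to right, either reaction is a loss of dihydrogen from a five-membered ring (a 1,4-elimination across the ring).

The single change between the two structures is the group on C1: the 3-cyanophenyl member carries a 3-cyanophenyl ring there, the difluoromethyl member a difluoromethyl group. The rest of the two reactants is identical. Each reactant is a five-membered ring of four carbon atoms and one sulfur atom, closed through C9, C1, C8, the sulfur and C4. C9 and C1 share the ring's double bond, and C9 bears a methyl group. C8 and C4 are the two methylene carbons attached to the sulfur; H8 is on C8 and H4 on C4. In both reactions H8-C8 and C4-H4 break and H8-H4 forms. Within the ring, C8-C1 and C9-C4 each gain double-bond character, and C1-C9 drops to a single bond. The changed group stands on C1, an atom that neither gains nor loses a bond to hydrogen; C1 is directly bonded to C8, which gives up H8, and lies two ring bonds from C4, which gives up H4. Each organic product is a thiophene that keeps the methyl group on C9 and the changed group on C1, with C8 and C4 each left bearing one hydrogen atom; the other product is dihydrogen.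

A barrier means, for both members, the height above the reactant at its lowest located minimum; at 1.0 kcal/mol or less a gap counts as too close to call; both levels use one set of geometries, optimised at B3LYP-D3(BJ)/def2-SVP; the numbers compared are electronic energies in the gas phase. The barriers at B3LYP-D3(BJ)/def2-SVP are 59.3 kcal/mol for the 3-cyanophenyl member and 61.1 kcal/mol for the difluoromethyl member, a gap of 1.8 kcal/mol with the 3-cyanophenyl member as the lower. At B3LYP-D3(BJ)/def2-TZVP the barrier is 59.5 kcal/mol for the 3-cyanophenyl member and 61.7 kcal/mol for the difluoromethyl member; the 3-cyanophenyl member's is the lower by 2.2 kcal/mol. With the change of level the 3-cyanophenyl member's barrier moves by +0.2 kcal/mol and the difluoromethyl member's by +0.6 kcal/mol; the gap, the difluoromethyl member's barrier less the 3-cyanophenyl member's, goes from +1.8 kcal/mol to +2.2 kcal/mol: a move of 0.4 kcal/mol. Over 245 counted pairs, made of 213 reactions of this class, barriers move by 0.9 kcal/mol in the median, gaps by 0.1 kcal/mol, each taken without its sign; in eight of ten pairs the gap moves by 0.2 kcal/mol at most; where the gap is called at B3LYP-D3(BJ)/def2-SVP, in 72 pairs, the order holds at B3LYP-D3(BJ)/def2-TZVP in 68, turns in none and is too close to call in 4; this pair is among those counted. Turning to a further pair of the class, the gap at B3LYP-D3(BJ)/def2-TZVP is usually found within 0.2 kcal/mol of the gap at B3LYP-D3(BJ)/def2-SVP; a single barrier is another matter: its median move, 0.9 kcal/mol, is at least twice the gap's, 0.1 kcal/mol; these numbers leave aside how near either level comes to the truth. The gap of this pair moves by 0.4 kcal/mol, which lies beyond the 0.2 kcal/mol that covers eight cases of ten; the order of the two holds, with the 3-cyanophenyl member the lower at B3LYP-D3(BJ)/def2-SVP as at B3LYP-D3(BJ)/def2-TZVP.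

How often such an estimate holds was counted on some computed cases of the class; for further cases it may hold less often.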